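Look at what sits on and around the reacting atoms in `CS[C:9](=[S:3])[O:7][C:1]1(C(F)F)CCC[CH2:8]1>>CS[C:9]([SH:3])=[O:7].FC(F)[C:1]1=[CH:8]CCC1`. C1 is a carbon of a five-membered carbon ring, and it bears the difluoromethyl group and O7, with no hydrogen of its own. Next to it in the ring stands C8, a methylene carbon, and one of its two hydrogens is H8. O7 links C1 to C9. C9 carries a methylthio group and S3, a sulfur joined to it by a double bond.

What must change to get from left to right? H8 ends up on S3, so the H8-S3 bond forms and the H8-C8 bond breaks. The C1-O7 bond breaks as well. C8-C1 rises to a double bond, O7-C9 rises to a double bond, and C9-S3 drops to a single bond. You are left with two molecules: the ring alkene `FC(F)[C:1]1=[CH:8]CCC1`, which keeps the difluoromethyl group on C1, and `CSC(=O)S`.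

The step drawn here, read from left to right, is a Chugaev elimination.

At the saddle point the reacting atoms form a ring of six atoms: H8, C8, C1, O7, C9 and S3. That saddle point and the minima on both sides were optimised at B3LYP-D3(BJ)/def2-SVP, and every other level in this case is a single point on those structures. So what is open? How high is the barrier to this ring? And how far does that number differ from one level to the next?

One convention comes in now: energies are given in electronic energy at B3LYP-D3(BJ)/def2-SVP in the gas phase and a barrier is counted from the reactant at its lowest located minimum, unless something else is named. Start with the shifts. What happens if you swap the basis set and keep the rest of the name? Going from B3LYP-D3(BJ)/def2-SVP to B3LYP-D3(BJ)/6-31G(d)//B3LYP-D3(BJ)/def2-SVP, in electronic energy in the gas phase, moves the barrier, counted from the reactant at its lowest located minimum, by 0.2 kcal/mol: the two values count as about the same. Now take a second functional, on two basis sets in turn. Going from B3LYP-D3(BJ)/def2-SVP to M06-2X/6-311+G(d,p)//B3LYP-D3(BJ)/def2-SVP, in electronic energy in the gas phase, raises the barrier, counted from the reactant at its lowest located minimum, by 7.2 kcal/mol. On the other basis set, going from B3LYP-D3(BJ)/def2-SVP to M06-2X/def2-TZVP//B3LYP-D3(BJ)/def2-SVP, in electronic energy in the gas phase, raises the barrier, counted from the reactant at its lowest located minimum, by 8.3 kcal/mol. Two names remain, each on its own basis set. Here is the first of them: going from B3LYP-D3(BJ)/def2-SVP to ωB97M-V/def2-TZVP//B3LYP-D3(BJ)/def2-SVP, in electronic energy in the gas phase, raises the barrier, counted from the reactant at its lowest located minimum, by 6.2 kcal/mol. And the second: going from B3LYP-D3(BJ)/def2-SVP to ωB97X-D/6-311+G(d,p)//B3LYP-D3(BJ)/def2-SVP, in electronic energy in the gas phase, raises the barrier, counted from the reactant at its lowest located minimum, by 3.2 kcal/mol.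

So how high is the barrier itself at each level? Take them in the same order, with the geometry's own level in front: keeping the structures of the saddle point and of the minima on both sides as B3LYP-D3(BJ)/def2-SVP gave them, the barrier in electronic energy above the reactant at its lowest located minimum in the gas phase is 27.6 kcal/mol at B3LYP-D3(BJ)/def2-SVP, 27.8 kcal/mol at B3LYP-D3(BJ)/6-31G(d), 34.8 kcal/mol at M06-2X/6-311+G(d,p), 35.9 kcal/mol at M06-2X/def2-TZVP, 33.8 kcal/mol at ωB97M-V/def2-TZVP and 30.8 kcal/mol at ωB97X-D/6-311+G(d,p).

What about the two ends of the step, left side against right side? Begin again with the geometry's own level, where the calculation gives an 11.5 kcal/mol reaction energy at B3LYP-D3(BJ)/def2-SVP in the gas phase, in electronic energy, between the separate, relaxed molecules of the two sides. The swapped basis set brings a 13.7 kcal/mol reaction energy at B3LYP-D3(BJ)/6-31G(d)//B3LYP-D3(BJ)/def2-SVP in the gas phase, in electronic energy, between the separate, relaxed molecules of the two sides. The second functional, on its two basis sets, gives an 11.0 kcal/mol reaction energy at M06-2X/6-311+G(d,p)//B3LYP-D3(BJ)/def2-SVP in the gas phase, in electronic energy, between the separate, relaxed molecules of the two sides and a 9.5 kcal/mol reaction energy at M06-2X/def2-TZVP//B3LYP-D3(BJ)/def2-SVP in the gas phase, in electronic energy, between the separate, relaxed molecules of the two sides. The two remaining names give an 8.1 kcal/mol reaction energy at ωB97M-V/def2-TZVP//B3LYP-D3(BJ)/def2-SVP in the gas phase, in electronic energy, between the separate, relaxed molecules of the two sides and a 6.6 kcal/mol reaction energy at ωB97X-D/6-311+G(d,p)//B3LYP-D3(BJ)/def2-SVP in the gas phase, in electronic energy, between the separate, relaxed molecules of the two sides.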